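Let us put the two partners on the board and stay for now at the reactant end of the path. On the left we draw `[O-:3][N+:9]#[C:4]c1ccc(F)cc1`, a nitrile oxide. C4 is triply bonded to N9, N9 carries the formal plus charge, and O3, bonded to N9, carries the formal minus charge. C4 also holds a benzene ring, with a fluorine opposite the point of attachment. On the right we draw `[CH2:2]=[C:7](C)C(F)(F)F`. Here C7 bears a methyl group and a trifluoromethyl group, and it is double-bonded to the methylene carbon C2.

Now the product, `C[C@:7]1(C(F)(F)F)[CH2:2][O:3][N:9]=[C:4]1c1ccc(F)cc1`. We walk round its ring: C7, C4, N9, O3, C2, and back to C7, five atoms in all. Two bonds form, C4-C7 and O3-C2. C7-C2 drops to a single bond. C4-N9 is drawn triple on the left and double in the product. O3-N9 is drawn single on both sides, so we leave that one to the side.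

That puts three questions on the board. How high is the barrier? Where on the path does the transition state lie? And do C4-C7 and O3-C2 change together, or one after the other?

We need our conventions in place for all of this. To begin with, the level is B3LYP-D3(BJ)/def2-SVP in the gas phase and the energies are given in electronic energy, unless something else is named; a barrier is counted from the complex of the two partners. For the bonds, by bond order is meant the Wiberg bond order in the IAO basis.

Let us look at the two pairs of atoms that end up bonded, C4 with C7 and O3 with C2, at the reactant end of the stretch where the bonds change. 1% into the stretch of the path in which the bonds change, the electronic energy at B3LYP-D3(BJ)/def2-SVP in the gas phase stands at 9.3 kcal/mol above the complex of the two partners; C4-C7 is 2.67 Å long (bond order 0.04), O3-C2 is 2.49 Å long (0.06).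

Now to the top of the path, and our first question. The calculation arrives at a barrier of 17.0 kcal/mol in electronic energy above the complex of the two partners at B3LYP-D3(BJ)/def2-SVP in the gas phase. Right beside it stands a barrier of 19.0 kcal/mol in electronic energy above the complex of the two partners at ωB97M-V/def2-TZVP//B3LYP-D3(BJ)/def2-SVP in the gas phase.

Where does this saddle point sit? The transition state lies at 39% of the stretch of the path in which the bonds change. Judged by how far the bond changes have come, the transition state is early.

Which of the two new bonds has come further at that point? O3-C2 and C4-C7 are about equally far along at the transition state. Next we follow each new bond on its own along the stretch. C4-C7 reaches half of its change at 54% of the stretch of the path in which the bonds change, and O3-C2 reaches half of its change at 53% of that stretch.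

And over the whole path, what do the two bonds do as a pair? The path has a single stage, and along the path O3-C2 and C4-C7 change together.

We finish at the product end of the stretch, with our eyes on the same two bonds and on the energy, where the ring of five atoms is taking its final form. 96% into the stretch of the path in which the bonds change, the electronic energy at B3LYP-D3(BJ)/def2-SVP in the gas phase stands at 19.5 kcal/mol below the complex of the two partners; C4-C7 is 1.67 Å long (bond order 0.88), O3-C2 is 1.56 Å long (0.87).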